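The ring of `O=c1o[cH:2][c:9](-c2ccccc2)[cH:8][cH:7]1` has its ring oxygen on C2 and a phenyl group on C9, the atom next to C2; C7 and C8 each carry one hydrogen. Its partner is an alkyne: `FC(F)(F)[C:3]#[CH:1]` in the trifluoromethyl member and `[CH:1]#[CH:3]` in the hydrogen member. The reaction of the trifluoromethyl member is drawn as `O=c1o[cH:2][c:9](-c2ccccc2)[cH:8][cH:7]1.FC(F)(F)[C:3]#[CH:1]>>O=C1O[C@@H:2]2[C:9](c3ccccc3)=[CH:8][C@H:7]1[CH:1]=[C:3]2C(F)(F)F`. Two bonds form, C7-C1 and C2-C3, and a bicyclic lactone results. The one change is the group on C3, trifluoromethyl or hydrogen. C3 gains a bond to C2, and the varied group sits directly on that reacting atom.

What should such a group do? From the structures one would expect the ring to give electrons to the alkyne. The forecaster reasoned that the trifluoromethyl group would lower the empty orbital of the alkyne and strengthen that interaction. It expected a cost as the group comes up to C2. It judged that the electronic gain would outweigh this cost. The forecaster concluded that the trifluoromethyl member would have the lower barrier, and it guessed a size for the gap.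

What follows is electronic energy at ωB97M-V/def2-TZVP on geometries from B3LYP-D3(BJ)/def2-SVP in the gas phase wherever nothing else is named, with each barrier counted from the separated molecules. As to the direction of the change, the blind forecast that the trifluoromethyl member would have the lower barrier holds: the barrier in electronic energy above the separated molecules at ωB97M-V/def2-TZVP//B3LYP-D3(BJ)/def2-SVP in the gas phase for the trifluoromethyl member, 17.2 kcal/mol, is lower than that for the hydrogen member, 21.4 kcal/mol. Taken member against member, the barrier in electronic energy above the separated molecules at ωB97M-V/def2-TZVP//B3LYP-D3(BJ)/def2-SVP in the gas phase of the trifluoromethyl member lies 4.2 kcal/mol below that of the hydrogen member. The blind forecast of 3.0 kcal/mol for the gap by which the trifluoromethyl member would lie below the other, both barriers taken in electronic energy above the separated molecules at ωB97M-V/def2-TZVP//B3LYP-D3(BJ)/def2-SVP in the gas phase, came out 1.2 kcal/mol too small, which counts as a hit.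

What do the two transition states look like? Bond orders are Wiberg bond orders in the IAO basis and charges are IAO charges, at B3LYP-D3(BJ)/def2-SVP. In the calculation, the transition state is early in both members.

How far has each new bond come? C2-C3 closes at the carbon that carries the varied group, and C7-C1 closes at its neighbour. At the transition state of the trifluoromethyl member, C2-C3 and C7-C1 are about equally far along. Set side by side, the two members are about the same in the share of its change in bond order that C7-C1 has made, the share of its change in bond order that C2-C3 has made, the charge on C7 and the charge on C2, all at the transition state.

What remains are the two alkyne carbons. For the carbon with the varied group, the charge on C3 at the transition state of the hydrogen member, -0.20 e, is more negative than that at the transition state of the trifluoromethyl member, -0.11 e. For its partner, the charge on C1 at the transition state of the hydrogen member, -0.18 e, is more negative than that at the transition state of the trifluoromethyl member, -0.15 e.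

Where does the step end? The reaction energy in electronic energy between the separate, relaxed molecules of the two sides at ωB97M-V/def2-TZVP//B3LYP-D3(BJ)/def2-SVP in the gas phase for the hydrogen member, -41.7 kcal/mol, is higher than that for the trifluoromethyl member, -48.2 kcal/mol.

How far does the effect hang on the method? For comparison, the barrier in electronic energy above the separated molecules at B3LYP-D3(BJ)/def2-SVP in the gas phase for the hydrogen member, 17.6 kcal/mol, is higher than that for the trifluoromethyl member, 12.8 kcal/mol.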